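`CN(C)C(=O)[CH:3]=[N+:5]=[N-:2].FC(F)[C:8]#[CH:1]>>CN(C)C(=O)[C@H:3]1[N:5]=[N:2][C:8](C(F)F)=[CH:1]1`

`CN(C)C(=O)[CH:3]=[N+:5]=[N-:2].c1coc([C:8]#[CH:1])n1>>CN(C)C(=O)[C@@H:3]1[N:5]=[N:2][C:8](c2ncco2)=[CH:1]1`

One class holds both reactions shown: taken from left to right as drawn, either one is a 1,3-dipolar cycloaddition of a diazo compound to an alkyne.

Both the difluoromethyl member and the oxazol-2-yl member have the same diazo compound on the left-hand side: C3 carries a hydrogen and a dimethylamide group and is double-bonded to N5, and N5 is double-bonded to the terminal N2, with a formal positive charge on N5 and a formal negative charge on N2. Beside it stands a terminal alkyne with the triple bond C1-C8, in which C1 carries a hydrogen. The right-hand side of each reaction holds one molecule, with a five-membered ring of C3, N5, N2, C8 and C1. Two bonds form, the same in both members: C3-C1 and N2-C8. C3-N5 drops to a single bond, C1-C8 is a double bond on the right-hand side where the left-hand side has a triple bond, and the formal charges on N5 and N2 are gone. The one group that is changed stands on C8: a difluoromethyl group in the difluoromethyl member, and in the oxazol-2-yl member an oxazol-2-yl group, joined to C8 through the ring carbon between its ring oxygen and its ring nitrogen. On the left-hand side this group sits directly on C8, an atom of the triple bond. On the right-hand side it stands on C8 as well, which is then a ring atom bonded to N2 and double-bonded to C1.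

The same structures, optimised at B3LYP-D3(BJ)/def2-SVP, are used for both kinds of energy, and the harmonic frequencies come from that level; the reaction energies compared come from the single level B3LYP-D3(BJ)/def2-SVP, for the gas phase; lower means further towards the negative; at 1.0 kcal/mol or less apart, two reaction energies are too close to call; both reaction energies are defined alike: the difference between the separate, relaxed molecules of the two sides, with the left-hand side subtracted; free energy is meant at 298.15 K, with each molecule as an ideal gas at 1 atm; both reactions join two molecules into one; the entropy lost with the free motion of two molecules enters only the free energy, with a plus sign. The difluoromethyl member's reaction energy in electronic energy amounts to -52.9 kcal/mol, the oxazol-2-yl member's to -51.3 kcal/mol: a difference of 1.6 kcal/mol, and the difluoromethyl member lies lower. In free energy, -35.3 kcal/mol is computed as the reaction energy of the difluoromethyl member, -33.6 kcal/mol as that of the oxazol-2-yl member; the two differ by 1.7 kcal/mol, with the difluoromethyl member the lower. On paper, the oxazol-2-yl member's reaction forwards and the difluoromethyl member's backwards add up to an exchange, whose energy is the oxazol-2-yl member's reaction energy less the difluoromethyl member's. On going from electronic energy to free energy the reaction energy of the difluoromethyl member shifts by +17.6 kcal/mol, the one of the oxazol-2-yl member by +17.7 kcal/mol; that takes the difference from +1.6 kcal/mol to +1.7 kcal/mol: a change of 0.1 kcal/mol. Within the class (329 counted pairs from 315 reactions), one reaction energy shifts by 17.5 kcal/mol and a pair's difference by 0.5 kcal/mol (median sizes); in eight pairs out of ten the difference changes by 1.3 kcal/mol at most; 261 pairs can be ranked in electronic energy, and in free energy the ranking is unchanged in 231, reversed in none and lost, as too close, in 30; that count includes this pair. For a pair of the class that was not counted, take the difference as it stands in electronic energy and use that value in free energy: eight pairs out of ten stay within 1.3 kcal/mol; the ranking is kept in 231 of 261 ranked pairs; the 0.5 kcal/mol of a difference compares with 17.5 kcal/mol for a reaction energy on its own: at least double; the counts compare one setting with the other and give no verdict on the harmonic treatment. For this pair the rule is off by 0.1 kcal/mol, a miss within the 1.3 kcal/mol that covers eight pairs in ten; the difluoromethyl member stays the lower member, in electronic energy and in free energy.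

How often such an estimate holds was counted on some computed cases of the class; for further cases it may hold less often.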